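Let us begin with what the forecaster has in front of it: the structures, the bonds that change, the level and the medium. What it lacks is every number of the calculation. We write the step on the board: `O([C@@:2](OC(C)(C)C)([NH2+:6][C@H](CN1C(CCCC1)=O)CC(=O)N1[C@H](C)C(=O)NCCC1)[O-:7])c1ccccc1.[nH:11]1cccc[c:1]1=[O:3]>>O=C1CCCCN1C[C@H](CC(=O)N1[C@@H](C(=O)NCCC1)C)[NH:6][C@:2](OC(C)(C)C)(Oc1ccccc1)[OH:7].[OH:3][c:1]1cccc[n:11]1`

In kind, the step is a proton relay by way of 2-pyridone that turns a zwitterionic tetrahedral adduct into the neutral form.

On the left, N6 carries two hydrogens, H6 among them, and a formal positive charge. O7 carries a formal negative charge. Both are bonded to C2, which also bears a phenoxy group and a tert-butoxy group. In the pyridone, N11 carries H11 and O3 is the carbonyl oxygen on C1. On the right, N6 is neutral, O7 bears the former H11, N11 has lost its hydrogen and O3 bears the former H6. Two bonds form, O7-H11 and H6-O3, and two break, N6-H6 and N11-H11.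

Now we follow the forecaster's reasoning. The forecaster reasons that in the gas phase the zwitterion would be very high in energy. The forecaster expects neutralising it to release far more energy than the tautomer change would cost. The forecaster judges that the shuttle would bridge the span from N6 to O7 comfortably. Hardly any reorganisation should then be needed. The barrier should be only the cost of compressing the contacts between the partners and moving the protons.

For the lengths, the forecaster reasons that O7 would be a strong base and that the N11-H11 bond would be quite acidic. H11 should then be largely delivered at the transition state, with O7-H11 close to a finished hydroxyl bond. The forecaster thinks that H6 would be the proton in flight. The forecaster argues that moving H6 to O3 alone would be poor, and that this transfer would become favourable only once the pyridone had lost H11. The forecaster expects N6-H6 to be stretched beyond an ordinary ammonium bond and not yet released.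

Now the calculation.

A neural network potential named OrbMol v2 yielded both geometries and energies.

Counting starts at the reactant-side minimum, with gas-phase electronic energy; in that minimum the molecules form one complex.

For the height of the step the calculation finds a 6.0 kcal/mol barrier. The blind forecast of 2.5 kcal/mol for the barrier lies 3.5 kcal/mol under the calculated value. The start is one located arrangement of the partners, in one conformer, which need not be the lowest.

Take H11 next. The reactant has an N11-H11 distance of 1.05 Å at the path's start, and the saddle point has N11-H11 measuring 1.39 Å at the transition state. The product has O7-H11 of length 1.00 Å at the path's product end, and the saddle point has an O7-H11 separation of 1.12 Å at the saddle point. The forecast of 1.10 Å for O7-H11 is 0.02 Å shorter than the calculated value.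

The bond orders are Wiberg's, by GFN2-xTB. On that scale the saddle point carries a bond order of 0.55 for O7-H11 in the transition state and a bond order of 0.31 for N11-H11. The same structure also carries a bond order of 1.12 for C2-O7 and a bond order of 1.37 for O3-C1.

Now H6 and its new partner O3. The product has H6-O3 measuring 1.00 Å at the product end of the path, and the saddle point has H6-O3 of length 1.44 Å in the transition state and a bond order of 0.23 for H6-O3. Setting the two oxygens side by side, O7-H11 in the transition structure, 1.12 Å, is shorter than H6-O3, 1.44 Å.

That leaves N6. The reactant has N6-H6 measuring 1.05 Å at the path's reactant end. The saddle point carries a bond order of 0.65 for N6-H6 at the transition state and has N6-H6 measuring 1.12 Å in the transition structure. The guess of 1.22 Å for N6-H6 is 0.10 Å longer than the calculated value. The potential was built to copy ωB97M-V in def2-TZVPD. A fit to DFT on like steps lowered the energy of the saddle point by three tenths of a kcal/mol. Zero-point energy is left out of the electronic energies, and a hydrogen moves in this step.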